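Let us begin with what the two paths share. Both start from the same pair of molecules, `C[C:9](=[O:7])[CH:6]=[C:4]=[O:3]` and `C[Si](C)(C)[C:1]#[CH:10]`. The first carries a ketene end, with C4 double-bonded to O3, and an acetyl end, with C9 double-bonded to O7; C6 sits between them. The second is an alkyne whose carbon C1 bears the trimethylsilyl group, while C10 bears a hydrogen. In both paths two bonds form in the same step, one at C4 and one at O7, and a six-membered ring with one oxygen in it is the result. In the drawn products C9-C6 rises to a double bond, C1-C10 drops from a triple to a double bond, and O7-C9 drops to a single bond, as does C6-C4.

Now the fork. The alkyne has two different ends, and it can meet the chain in two ways. On the substituted carbon at ketene carbon path we draw `C[C:9](=[O:7])[CH:6]=[C:4]=[O:3].C[Si](C)(C)[C:1]#[CH:10]>>C[Si](C)(C)[c:1]1[c:4](=[O:3])[cH:6][c:9](C)[o:7][cH:10]1`: C4-C1 forms and O7-C10 forms, and the silyl group ends up next to the ring carbonyl in `Cc1cc(=O)c([Si](C)(C)C)co1`. On the substituted carbon at acyl oxygen path we draw `C[C:9](=[O:7])[CH:6]=[C:4]=[O:3].C[Si](C)(C)[C:1]#[CH:10]>>C[Si](C)(C)[c:1]1[o:7][c:9](C)[cH:6][c:4](=[O:3])[cH:10]1`: C4-C10 forms and O7-C1 forms, and the silyl group ends up next to the ring oxygen in `Cc1cc(=O)cc([Si](C)(C)C)o1`.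

What do we want to know? How close have the partners come at each saddle point? Which of the two new bonds has come further in each? How high is each barrier from the common zero, and does turning the alkyne round change it?

We take the substituted carbon at ketene carbon path to its saddle point. The optimised structure has lengths of 2.22 Å for O7-C10 and 2.09 Å for C4-C1 at the transition state of the substituted carbon at ketene carbon path. Distances alone leave open how much bonding there is, and we turn to bond orders; by bond order is meant the Wiberg bond order in the IAO basis, at B3LYP-D3(BJ)/def2-SVP. By that count, C4-C1 has made 31% of its change in bond order at the transition state of the substituted carbon at ketene carbon path, and O7-C10 has made 16% of its change in bond order. As for the sequence, at the transition state of the substituted carbon at ketene carbon path, C4-C1 is further along than O7-C10.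

Next we turn the alkyne round, to the substituted carbon at acyl oxygen path. Its saddle point shows lengths of 2.38 Å for O7-C1 and 1.97 Å for C4-C10 at the transition state of the substituted carbon at acyl oxygen path. On the same scale, C4-C10 has made 38% of its change in bond order, and O7-C1 has made 13% of its change in bond order. For the sequence here, at the transition state of the substituted carbon at acyl oxygen path, O7-C1 is less advanced than C4-C10. And where along the way do these saddle points lie? The calculation finds that the transition state is early in both paths.

Now we need energies, and a convention for them: energies are given in electronic energy at ωB97M-V/def2-TZVP//B3LYP-D3(BJ)/def2-SVP in the gas phase, unless something else is named, and a barrier is counted from the separated molecules. Set side by side, the barrier in electronic energy above the separated molecules at ωB97M-V/def2-TZVP//B3LYP-D3(BJ)/def2-SVP in the gas phase on the substituted carbon at ketene carbon path, 20.0 kcal/mol, and that on the substituted carbon at acyl oxygen path, 20.5 kcal/mol, are about the same. For the gap itself, the barrier in electronic energy above the separated molecules at ωB97M-V/def2-TZVP//B3LYP-D3(BJ)/def2-SVP in the gas phase of the substituted carbon at acyl oxygen path and that of the substituted carbon at ketene carbon path lie 0.5 kcal/mol apart, which counts as about the same. The verdict, then: the substituted carbon at ketene carbon path and the substituted carbon at acyl oxygen path lie too close to name a winner.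

What about the two products, which differ in where the silyl group sits on the ring? Computed for the two sides, the reaction energy in electronic energy between the separate, relaxed molecules of the two sides at ωB97M-V/def2-TZVP//B3LYP-D3(BJ)/def2-SVP in the gas phase on the substituted carbon at acyl oxygen path, -49.1 kcal/mol, is higher than that on the substituted carbon at ketene carbon path, -52.7 kcal/mol.

One more question stays on the board: what do the barriers look like at the level at which the geometries themselves were optimised? There, the barrier in electronic energy above the separated molecules at B3LYP-D3(BJ)/def2-SVP in the gas phase on the substituted carbon at ketene carbon path, 11.6 kcal/mol, and that on the substituted carbon at acyl oxygen path, 11.1 kcal/mol, are about the same.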